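In `[CH:4]#[N+:7][NH-:5]` the terminal carbon C4 carries one hydrogen and is joined to N7, which bears the positive formal charge. N7 is joined to N5, the nitrogen with one hydrogen and the negative formal charge. In `[CH2:3]=[CH:8]CN1C(=O)C=CC1=O` the reacting alkene is the terminal one, C3-C8. C3 is a methylene end, and C8 is attached to the methylene group that hangs on the imide nitrogen. The ring alkene between the two carbonyl groups is left as it is.

To reach `O=C1C=CC(=O)N1C[C@@H:8]1[CH2:3][CH:4]=[N:7][NH:5]1`, C4-C3 forms and N5-C8 forms, C4-N7 drops to a double bond, and C3-C8 drops to a single bond. At the transition state the reacting atoms form a ring of five atoms.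

How high is the saddle point, and against what is that height counted? A convention is needed before any energy: barriers are counted from the separated molecules; unless something else is named they are given in electronic energy, in the gas phase, at ωB97M-V/def2-TZVP//B3LYP-D3(BJ)/def2-SVP.

With that settled, the calculation finds a barrier of 4.6 kcal/mol in electronic energy above the separated molecules at ωB97M-V/def2-TZVP//B3LYP-D3(BJ)/def2-SVP in the gas phase.

What does zero-point energy do to this height? The answer is a barrier of 6.5 kcal/mol in electronic energy with zero-point energy above the separated molecules at ωB97M-V/def2-TZVP//B3LYP-D3(BJ)/def2-SVP in the gas phase.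

And the enthalpy? The thermal terms lead to a barrier of 5.6 kcal/mol in enthalpy above the separated molecules at ωB97M-V/def2-TZVP//B3LYP-D3(BJ)/def2-SVP in the gas phase.

What is the free energy of activation? The harmonic treatment yields a barrier of 18.8 kcal/mol in free energy (harmonic, 1 atm) above the separated molecules at ωB97M-V/def2-TZVP//B3LYP-D3(BJ)/def2-SVP in the gas phase.

Soft vibrations can be handled in another way. In the treatment after Grimme the entropy of each vibration lies between that of a harmonic oscillator and that of a free rotor, closer to the rotor the softer the vibration is, while zero-point energy and enthalpy stay harmonic.

Handled in this way, the same saddle point has a barrier of 19.1 kcal/mol in free energy (low modes after Grimme, 1 atm) above the separated molecules at ωB97M-V/def2-TZVP//B3LYP-D3(BJ)/def2-SVP in the gas phase.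

What does the standard state do? At the other standard state the computed value is a barrier of 17.2 kcal/mol in free energy (low modes after Grimme, 1 M) above the separated molecules at ωB97M-V/def2-TZVP//B3LYP-D3(BJ)/def2-SVP in the gas phase.

Where else can the count start? The two partners form a complex ahead of the saddle point, and from it the climb is a barrier of 11.5 kcal/mol in electronic energy above the complex of the two partners at ωB97M-V/def2-TZVP//B3LYP-D3(BJ)/def2-SVP in the gas phase.

The free energy from this second zero comes out as a barrier of 13.6 kcal/mol in free energy (low modes after Grimme, 1 atm) above the complex of the two partners at ωB97M-V/def2-TZVP//B3LYP-D3(BJ)/def2-SVP in the gas phase.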